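How far along its path does the saddle point of the step below lie, and where does it stand among the steps of its class?

At the reactant end of the path, before any bond has started to change, the molecule is the fluorinated diene `F[CH2:4]/[CH:8]=[CH:3]\[CH:6]=[CH2:1]`. It is an open chain of five carbon atoms, read from C4 through C8, C3 and C6 to C1. C4 is a saturated carbon: it carries the fluorine atom, the hydrogen H4 and one further hydrogen. C8 is joined to C4 by a single bond and to C3 by a double bond, C3 is joined to C6 by a single bond, and C6 is joined to C1 by a double bond. C1 is a methylene end with two hydrogens. In the drawing, C4 and C6 stand on the same side of the C8-C3 double bond. At the other end of the path stands `F/[CH:4]=[CH:8]\[CH:3]=[CH:6]/[CH3:1]`. As drawn, from left to right, this step is a [1,5]-sigmatropic hydrogen shift.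

H4 leaves C4 and arrives at C1, the carbon at the opposite end of the chain. Three carbon atoms, C8, C3 and C6, lie between the two. One bond forms, H4-C1, and one breaks, H4-C4. Along the chain, C4-C8 rises to a double bond, C8-C3 drops to a single bond, C3-C6 rises to a double bond and C6-C1 drops to a single bond. The fluorine atom stays on C4, and no bond to it changes.

The two reacting ends bear different groups. The carbon that gives up H4 carries the fluorine; the carbon that takes it up carries hydrogens alone. C8, C3 and C6 each carry one hydrogen and no other group. In the product, C1 is the carbon of a methyl group, with the former H4 as its third hydrogen, and C4 is a doubly bonded carbon with the fluorine and one hydrogen. The product is again a conjugated diene, with the fluorine on one end of the diene and the methyl group on the other. The bonds to watch along the path are H4-C1 and H4-C4.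

Counted from the minimum at the reactant end of the path, the energies are electronic, at B3LYP-D3(BJ)/def2-SVP in the gas phase; how far a bond has come is measured by the share made of its change in Wiberg bond order from end to end of the path. 32.7 kcal/mol up to the saddle point, -4.4 kcal/mol from end to end of the path. The saddle point in numbers: H4-C1 1.42 Å (bond order 0.47) and H4-C4 1.43 Å (bond order 0.46). On the mean the two forming and breaking bonds have come 50% of their way at the saddle point; the 508 steps of its class computed alike show a median of 49%, eight of ten between 47% and 51%: this step lies at the upper edge of that span, within a point of its end. Of these steps the half with a reaction energy of -3.4 kcal/mol or under has its saddle points at a median of 49%, the other half at 50%: within a point of each other: in this class the two halves do not part; this step is of the half with the lower reaction energies. Its class beside two others computed alike, in the order of their median reaction energies; each gives that median and the median of how far the bonds have come at the saddle points: 166 steps of the kind a 1,3-dipolar cycloaddition of a nitrile ylide to an alkene: -61.9 kcal/mol, 23%; 53 steps of the kind a [2+2] cycloaddition of a ketene with an alkene to a cyclobutanone: -28.4 kcal/mol, 41%; this step's own class, 508 steps: -3.4 kcal/mol, 49%. On a next step of this step's class allow for 2 points to either side of the class's median: eight of ten or more of its steps lie within that. At the more reliable ωB97M-V/def2-TZVP the median reaction energy for the 1,3-dipolar cycloaddition of a nitrile ylide to an alkene would be about -70 kcal/mol in place of -61.9 kcal/mol.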